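How can one saddle point have several barriers, and which number am I supposed to quote?

Good question, and the answer starts with the structures, before any energy comes in. Take the step as drawn: `C[C-:8]([CH:2]=[CH2:7])[N+:4]#[C:6]c1cccc(F)c1>>C[C:8]1=[CH:2][CH2:7][C:6](c2cccc(F)c2)=[N:4]1`. Look at the left side. C8 carries a methyl group and the formal negative charge. Its other two neighbours are the vinyl group, made up of C2 and C7 with C7 as the methylene end, and N4, which bears the formal positive charge. N4 is triply bonded to C6, and C6 carries a benzene ring with a fluorine meta to the point of attachment. So the two ends of this chain are a methylene carbon and a carbon bearing the aryl ring.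

Now look at the right side. C6-C7 forms, C8-C2 rises to a double bond, C2-C7 drops to a single bond, and N4-C6 drops to a double bond. The product as drawn holds a five-membered ring with one nitrogen in it, and it carries no formal charges.

As drawn, from left to right, this step is a 1,5-electrocyclisation of a C-vinyl nitrile ylide.

That leaves some open questions. How high is the saddle point on the way to the new bond? How far does that height move when the same structures go to other levels of theory? And where does the step end?

Let us fix a convention from here on: unless the sentence names something else, read every energy as electronic energy at ωB97M-V/def2-TZVP on geometries from B3LYP-D3(BJ)/def2-SVP in the gas phase and every barrier as measured from the reactant at its lowest located minimum. Counted that way, the step has a barrier that comes to 9.3 kcal/mol in electronic energy above the reactant at its lowest located minimum at ωB97M-V/def2-TZVP//B3LYP-D3(BJ)/def2-SVP in the gas phase.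

Now hold the structures still and vary the level alone. With the saddle point and the minima on both sides kept as optimised at B3LYP-D3(BJ)/def2-SVP, the barrier in electronic energy above the reactant at its lowest located minimum in the gas phase comes to 11.6 kcal/mol at B3LYP-D3(BJ)/def2-SVP, 11.7 kcal/mol at B3LYP/6-31G(d), 10.3 kcal/mol at B3LYP-D3(BJ)/6-31G(d), 12.4 kcal/mol at M06-2X/def2-TZVP and 9.3 kcal/mol at ωB97M-V/def2-TZVP.

Each shift below is counted against the level that supplied the geometries. From B3LYP-D3(BJ)/def2-SVP to B3LYP/6-31G(d)//B3LYP-D3(BJ)/def2-SVP the barrier, counted from the reactant at its lowest located minimum, moves by 0.1 kcal/mol: the two values count as about the same; both barriers are in electronic energy in the gas phase. Next, from B3LYP-D3(BJ)/def2-SVP to B3LYP-D3(BJ)/6-31G(d)//B3LYP-D3(BJ)/def2-SVP the barrier, counted from the reactant at its lowest located minimum, falls by 1.3 kcal/mol; both barriers are in electronic energy in the gas phase. Then, from B3LYP-D3(BJ)/def2-SVP to M06-2X/def2-TZVP//B3LYP-D3(BJ)/def2-SVP the barrier, counted from the reactant at its lowest located minimum, moves by 0.8 kcal/mol: the two values count as about the same; both barriers are in electronic energy in the gas phase.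

What remains is the end of the path. The step has a -45.9 kcal/mol reaction energy in electronic energy between the minima at the two ends of the path at B3LYP-D3(BJ)/def2-SVP in the gas phase. The same step has a -53.7 kcal/mol reaction energy in electronic energy between the minima at the two ends of the path at ωB97M-V/def2-TZVP//B3LYP-D3(BJ)/def2-SVP in the gas phase.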